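The forecaster thought at once of a thermal ring closure of a conjugated triene, with six electrons moving round a cycle. The structures themselves set the frame. In the open chain `CN(C)/[C:9](=[CH:1]/[CH:7]=[CH2:5])[CH:2]=[CH2:8]` the carbon line runs from the methylene end C8 through C2 to C9, which bears the dimethylamino group, and on through C1 and C7 to the other methylene end C5. In the product `CN(C)[C:9]1=[CH:2][CH2:8][CH2:5][CH:7]=[CH:1]1` the two ends are joined, so a six-membered ring has closed. C5-C8 forms. C7-C1 rises to a double bond and C9-C2 rises to a double bond. C5-C7 drops to a single bond, C1-C9 drops to a single bond and C2-C8 drops to a single bond.

The forecaster reasoned that a closure of this ring size would carry the ordinary intrinsic barrier of its reaction type. It reasoned that the amino group on C9 would push electron density into the chain and polarize it, so that the two ends should bond more readily than in the unsubstituted chain. The barrier was therefore expected to lie below that of the parent. The forecaster argued that the amino group would also stabilize the product, which should give the step some driving force. For the forming bond the forecaster pictured a long separation at the saddle point. The forecaster judged that the carbon frame would already have drawn into a shape close to the ring while the new bond would still be incomplete, so that the transition state should be central. The forecaster assumed that the free energy would add little to the enthalpy of a step with a single molecule.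

The geometry of the saddle point comes next. The optimised structure has C5-C8 at 2.23 Å at the transition state, against C5-C8 at 1.53 Å at the product end of the path. On this distance, the blind forecast of 2.15 Å for C5-C8 at the transition state came out 0.08 Å too short, which counts as a hit.

How far have the six bonds come at that point? A convention is needed here: the charges are IAO charges and the bond orders are of Wiberg's kind, in the IAO basis, at B3LYP-D3(BJ)/def2-SVP. The new bond shows a C5-C8 bond order of 0.42 at the transition state, and C5-C8 has made 40% of its change in bond order. Beside it the calculation finds a C7-C1 bond order of 1.46 and a C9-C2 bond order of 1.30. The remaining three bonds stand at a C5-C7 bond order of 1.45, a C1-C9 bond order of 1.32 and a C2-C8 bond order of 1.50. Along the path the bonds change in one stage. The charges on the two chain ends can be followed as well. C5 carries -0.31 e on C5 at the reactant end of the path and -0.30 e on C5 at the transition state. C8 carries -0.29 e on C8 at the reactant end of the path and -0.26 e on C8 at the transition state. As to the position of the saddle point on the path, the blind forecast that the transition state would be central holds: the transition state is central.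

The energies remain, and they too need a convention: unless something else is named, an energy here is a free energy (low modes after Grimme, 1 atm) at ωB97M-V/def2-TZVP on geometries from B3LYP-D3(BJ)/def2-SVP in the gas phase, and a barrier is counted from the reactant at its lowest located minimum. For the closure as a whole the calculation gives a reaction energy in free energy (low modes after Grimme, 1 atm) between the separate, relaxed molecules of the two sides at ωB97M-V/def2-TZVP//B3LYP-D3(BJ)/def2-SVP in the gas phase that comes to -17.8 kcal/mol. The climb to the saddle point is a barrier in free energy (low modes after Grimme, 1 atm) above the reactant at its lowest located minimum at ωB97M-V/def2-TZVP//B3LYP-D3(BJ)/def2-SVP in the gas phase that comes to 29.8 kcal/mol. The blind forecast of 26.0 kcal/mol for the barrier in free energy (low modes after Grimme, 1 atm) above the reactant at its lowest located minimum at ωB97M-V/def2-TZVP//B3LYP-D3(BJ)/def2-SVP in the gas phase came out 3.8 kcal/mol too low.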